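How far along its path does the saddle point of this step lie, and does it stand where the saddle points of its class stand?

Let us begin at the reactant end of the path, before any bond has started to change, with the scheme as drawn: `[BH3-:6][NH3+:4].COC[C:2](C(C)C)=[O:5]>>[BH2:6][NH2:4].COC[C@@H:2](C(C)C)[OH:5]`.

As drawn, from left to right, this step is a transfer of two hydrogens from an amine borane to a carbonyl group.

Now take the two molecules on the left in turn. The amine borane is `[BH3-:6][NH3+:4]`, which is ammonia borane itself. B6 carries three hydrogens and a negative formal charge, N4 carries three hydrogens and a positive formal charge, and the two atoms are bonded to each other. Of these six hydrogens, two react: H6 on B6 and H4 on N4.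

The carbonyl compound is `COC[C:2](C(C)C)=[O:5]`, a ketone. Its carbonyl carbon C2 is double-bonded to O5 and carries two other groups, a methoxymethyl group and an isopropyl group. The methoxymethyl group is attached through its methylene carbon, which leaves one carbon between the ether oxygen and C2. The isopropyl group is attached through the carbon that bears its two methyl groups. C2 has no hydrogen at this end of the path, and O5 has no other substituent.

Now read across the arrow. H6 passes from boron to carbon: B6-H6 breaks and H6-C2 forms. H4 passes from nitrogen to oxygen: H4-N4 breaks and H4-O5 forms. Two bonds form and two break, all in the same step, and C2-O5 drops to a single bond. The two atoms that give up a hydrogen, B6 and N4, are bonded to each other, and the two atoms that receive one, C2 and O5, are bonded to each other as well.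

On the right stands the alcohol `COC[C@@H:2](C(C)C)[OH:5]`. Its C2 now bears the former H6, the hydroxyl group made of O5 and the former H4, the methoxymethyl group and the isopropyl group, and it is drawn with one definite configuration. Beside it stands the aminoborane `[BH2:6][NH2:4]`, in which B6 and N4 each keep two hydrogens and the formal charges are gone from both atoms.

A bond's progress is the share made of its change in Wiberg bond order from end to end of the path; the energies, electronic, in the gas phase, at B3LYP-D3(BJ)/def2-SVP, count from the complex of the two partners.

The step has a barrier of 13.1 kcal/mol and a reaction energy of -11.0 kcal/mol.

The saddle point in numbers: H4-O5 1.34 Å (bond order 0.31), H6-C2 1.40 Å (bond order 0.40), H4-N4 1.16 Å (bond order 0.58) and B6-H6 1.36 Å (bond order 0.53).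

At the saddle point the four forming and breaking bonds have come 37% of their way on the mean; its class, 235 steps computed alike, has a median of 38%, with eight of ten from 34% to 40%: this step lies inside that span.

Cut in two at their median reaction energy, -17.5 kcal/mol, these steps part so: the more downhill half has its saddle points at a median of 36%, the other half at 39%: in this class the bonds have come less far at the saddle points of the more downhill steps; this step is of the less downhill half.

Its class beside two others computed alike, in the order of their median reaction energies; each gives that median and the median of how far the bonds have come at the saddle points: 171 steps of the kind a 1,3-dipolar cycloaddition of a nitrile ylide to an alkene: -61.9 kcal/mol, 23%; this step's own class, 235 steps: -17.5 kcal/mol, 38%; 389 steps of the kind a cheletropic loss of carbon monoxide from a cyclic ketone to a diene: +28.9 kcal/mol, 58%.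

A next step of this step's class has 4 points to allow for around the class's median: eight of ten or more of its steps keep within that; less far the more downhill that next step is. At the more reliable ωB97M-V/def2-TZVP the median reaction energy for the 1,3-dipolar cycloaddition of a nitrile ylide to an alkene would be about -70 kcal/mol in place of -61.9 kcal/mol.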